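Question: how high is the barrier when `[CH:5]#[N+:8][CH2-:4]` adds to `C/[CH:2]=[CH:9]/C(F)(F)F` to give `C[C@H]1C=NC[C@@H]1C(F)(F)F`, and what does the transition state look like?

The forecaster thought at once of a ring closure in which the three-atom unit adds across the double bond of the alkene. The forecaster reasoned that the carbanion-like end C4 carries the negative charge of its molecule and should be the nucleophilic terminus, which is probably a mistake, since in a simple nitrile ylide that terminus is usually the nitrile carbon, here C5. It reasoned that the trifluoromethyl group on C9 would pull electron density out of the double bond, and that the alkene would therefore be a good electrophilic counterpart. The methyl group on C2 was thought to be mildly donating and somewhat in the way. The forecaster argued that the three-atom unit should bend easily toward the shape it needs, so that the cost of distortion would be small. From the good electronic match and the cheap bending a low barrier was expected. As to geometry, the forecaster pictured C4 reaching for C9 with the shorter of the two contacts. The contact between C5 and C2 was expected to stay the longer one, since C2 was thought to be the richer in electrons and the less accessible alkene carbon; that premise is probably mistaken, as both substituents shift the pi electrons toward C9, which also bears the bulkier group. The forecaster concluded that the saddle point should lie early. It reasoned so because the barrier would be low, because the reaction should release much energy as two new single bonds replace two pi bonds, and because both distances would still stand well away from their final values.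

Now the structures and the names used below: partner A is `[CH:5]#[N+:8][CH2-:4]`, which bears C4, C5 and N8, and partner B is `C/[CH:2]=[CH:9]/C(F)(F)F`, which bears C2 and C9. As drawn, C5-C2 forms and C4-C9 forms, which closes a five-membered ring with the methyl and trifluoromethyl groups on neighbouring ring carbons. In the calculation the path has a single stage.

The geometry of the saddle point comes next. The optimised structure has C5-C2 at 2.35 Å at the transition state, and the forecast of 2.65 Å for C5-C2 came out 0.30 Å too long. The other contact appears as C4-C9 at 2.56 Å; here the forecast of 2.25 Å for C4-C9 came out 0.31 Å too short. For reference, the ring once closed has C5-C2 at 1.52 Å at the product end of the path and C4-C9 at 1.55 Å.

How far have the bonds come at that point? A convention is needed: by bond order is meant the Wiberg bond order in the IAO basis, by charge the IAO charge, at B3LYP-D3(BJ)/def2-SVP. On that measure C5-C2 stands at 26% of its change in bond order at the transition state, and C4-C9 stands at 21% of its change in bond order. Over both, the two forming bonds have made 23% of their change in bond order on average. On the position of the saddle point along the path, the blind forecast that the transition state would be early holds: the saddle point is early. As for the flow of charge between the molecules, partner A has given up 0.14 e of charge at the transition state.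

The energies remain, and their convention is this: what follows is electronic energy at ωB97M-V/def2-TZVP on geometries from B3LYP-D3(BJ)/def2-SVP in the gas phase wherever nothing else is named, with each barrier counted from the separated molecules. The whole reaction comes with a reaction energy of -77.8 kcal/mol in electronic energy between the separate, relaxed molecules of the two sides at ωB97M-V/def2-TZVP//B3LYP-D3(BJ)/def2-SVP in the gas phase. The climb to the saddle point is computed as a 4.5 kcal/mol barrier in electronic energy above the separated molecules at ωB97M-V/def2-TZVP//B3LYP-D3(BJ)/def2-SVP in the gas phase. The blind forecast of 6.0 kcal/mol for the barrier in electronic energy above the separated molecules at ωB97M-V/def2-TZVP//B3LYP-D3(BJ)/def2-SVP in the gas phase came out 1.5 kcal/mol too high, which counts as a hit.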